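Let us begin with what the forecaster could see and what it could not. It could see the structures and the bonds that change, and it could see no number of the calculation. You start from the same place, so here is the step as drawn: `O=C(c1ccc([C:6]#[N+:9][S-:4])cc1)C(F)(F)F.N#C[C:7]#[C:5]C#N>>N#C[c:7]1[c:6](-c2ccc(C(=O)C(F)(F)F)cc2)[n:9][s:4][c:5]1C#N`. The step drawn here, read from left to right, is a 1,3-dipolar cycloaddition of a nitrile sulfide to an alkyne. Partner A is `O=C(c1ccc([C:6]#[N+:9][S-:4])cc1)C(F)(F)F`, which bears S4, C6 and N9, and partner B is `N#C[C:7]#[C:5]C#N`, which bears C5 and C7.

Read the drawing slowly with me. In partner A, C6 carries the aryl ring and is triple-bonded to N9, which holds the formal positive charge. S4 sits at the end of the chain with the formal negative charge. The aryl ring also bears a ketone with a trifluoromethyl group. In partner B, C5 and C7 share a triple bond, and each of them bears a cyano group. Two bonds form, C6-C7 and S4-C5. The product as drawn holds a five-membered ring. Walk round that ring and you pass S4, N9, C6, C7 and C5 in turn.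

What did the forecaster make of this? The forecaster reasoned that the two cyano groups made partner B strongly electron-poor. It reasoned that the filled orbital of partner A would meet the empty orbital of partner B. It thought the ketone would draw electron density from C6 and raise the barrier slightly. The forecaster judged that the activated alkyne would still keep the barrier in check.

And the distances? The forecaster expected C6-C7 to be the shorter contact at the transition state, since C6 was closer in size to the carbon it attacks. The larger radius of sulfur should stretch S4-C5 further. What about the look of the transition state? The forecaster reasoned that closing the ring should release a great deal of energy and push the transition state toward the reactants. Both forming bonds should still be long at that point.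

Now open the calculation. What sits at the top of the path? The saddle point has a single imaginary frequency of 318i cm-1. Along the path the bonds change in one stage. Take the contact between the two carbons, where the optimised structure has C6-C7 measuring 2.42 Å at the transition state. The forecast of 2.25 Å for C6-C7 was 0.17 Å too short. Turn now to the sulfur contact, with S4-C5 measuring 2.51 Å. For this pair of atoms, the forecast of 2.55 Å for S4-C5 was 0.04 Å too long, which counts as a hit. The ring of the product then has C6-C7 measuring 1.45 Å at the product end of the path and S4-C5 measuring 1.73 Å.

How far have the bonds come at the saddle point? The charges are IAO charges and the bond orders are of Wiberg's kind, in the IAO basis, at B3LYP-D3(BJ)/def2-SVP. You can read a bond order of 0.19 for C6-C7 at the transition state and a bond order of 0.30 for S4-C5. The two triple bonds of the partners stand at a bond order of 2.19 for C6-N9 and a bond order of 2.25 for C7-C5. C6-C7 stands at 16% of its change in bond order, and S4-C5 stands at 24% of its change in bond order. On average the two forming bonds stand at 20% of their change in bond order. The calculation also assigns a synchronicity of 0.79 at the transition state. The blind forecast that the transition state would be early holds: the transition state is early.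

Where does the charge go on the way up? Partner A has given up 0.26 e of charge at the transition state, and partner B has taken up 0.26 e of charge at the transition state. Look at S4, which starts from -0.04 e on S4 at the reactant end of the path and stands at 0.17 e on S4 at the transition state. Its new neighbour C5 starts from 0.02 e on C5 at the reactant end of the path and stands at -0.04 e on C5 at the transition state.

And the orbitals of the separate partners? You have the HOMO of partner A at -6.3 eV at B3LYP-D3(BJ)/def2-SVP and the LUMO of partner B at -3.3 eV at B3LYP-D3(BJ)/def2-SVP. The gap from the HOMO of partner A to the LUMO of partner B at B3LYP-D3(BJ)/def2-SVP, 2.9 eV, is smaller than the gap from the HOMO of partner B to the LUMO of partner A at B3LYP-D3(BJ)/def2-SVP, 5.8 eV.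

Now we come to the energies. What follows is electronic energy at ωB97X-D/def2-TZVP on geometries from B3LYP-D3(BJ)/def2-SVP in the gas phase wherever nothing else is named, with each barrier counted from the complex of the two partners. What does it cost to bend the partners? The electronic distortion energy of partner A at B3LYP-D3(BJ)/def2-SVP in the gas phase, 11.1 kcal/mol, is smaller than that of partner B, 12.6 kcal/mol. Against this stands an electronic interaction energy of -20.5 kcal/mol between the two distorted partners at the transition state at B3LYP-D3(BJ)/def2-SVP in the gas phase. The whole step comes with a reaction energy of -80.7 kcal/mol in electronic energy between the minima at the two ends of the path at ωB97X-D/def2-TZVP//B3LYP-D3(BJ)/def2-SVP in the gas phase.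

How high is the crossing? Counted from the separated molecules, the step shows a barrier in electronic energy above the separated molecules at B3LYP-D3(BJ)/def2-SVP in the gas phase that comes to 3.3 kcal/mol. From the complex, the calculation has a barrier in electronic energy above the complex of the two partners at ωB97X-D/def2-TZVP//B3LYP-D3(BJ)/def2-SVP in the gas phase that comes to 11.4 kcal/mol. The blind forecast of 10.0 kcal/mol for the barrier in electronic energy above the complex of the two partners at ωB97X-D/def2-TZVP//B3LYP-D3(BJ)/def2-SVP in the gas phase was 1.4 kcal/mol too low, which counts as a hit.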